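`N#Cc1ccc(-c2cc[c:6]([N:5]=[N+:7]=[N-:4])[n:9]c2)cc1`

Start with what stands around C6: it is a carbon of a six-membered ring that holds one nitrogen, it carries the azide through N5, and its neighbour in the ring is that ring nitrogen, N9. The reaction as drawn is `N#Cc1ccc(-c2cc[c:6]([N:5]=[N+:7]=[N-:4])[n:9]c2)cc1>>N#Cc1ccc(-c2cc[c:6]3[n:5][n:7][n:4][n:9]3c2)cc1`. The azide chain runs N5, N7, N4 away from the ring, with a formal plus on N7 and a formal minus on the end atom N4. The other substituent is a para-cyanophenyl group. It stands on the ring carbon across from C6, with one ring carbon between it and N9. None of its atoms carries a label, and it appears unchanged on both sides of the arrow.

Now compare the two sides, atom by atom. Nothing leaves, so reactant and product are isomers. The one new connection in the drawing is N9-N4, which forms between the end of the azide and the ring nitrogen. N9 goes from two neighbours to three: C6, its other ring carbon and N4. N5 keeps both of its neighbours, C6 and N7, and N7 keeps N5 and N4, so the chain stays whole and closes on itself through its end atom. C6-N5, drawn single in the azide, gains double-bond character in the new ring. The product has a five-membered ring of one carbon and four nitrogens, a tetrazole, fused to the original six-membered ring. For a chemist holding the azide, the plain question is how high the barrier to that closed ring is.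

No structure was relaxed in a solvent: each number there rests on single points at the gas-phase geometries and is set against the gas phase; energies are electronic, at B3LYP-D3(BJ)/def2-SVP, the barrier counted from the minimum at the reactant end of the path; 0.5 kcal/mol or less counts as about the same. For this ring closure the calculation gives a barrier of 21.0 kcal/mol in the gas phase. In the conductor-like model acetonitrile lowers the barrier by 1.6 kcal/mol and toluene lowers it by 0.8 kcal/mol. In SMD acetonitrile lowers the barrier by 2.4 kcal/mol and toluene lowers it by 1.4 kcal/mol. The two continuum models part most for acetonitrile: SMD gives a barrier 0.8 kcal/mol lower than the conductor-like model. Charges are IAO charges. The labelled atoms are C6, the ring carbon bearing the azide, N9, the ring nitrogen beside it, and the azide nitrogens N5, N7 and N4; N9-N4 forms, and C6-N5 and N7-N4 change in bond order. At the transition state the labelled atoms bear 0.37 e less charge, signs aside, than at the reactant end of the path. Take 100 steps computed alike whose labelled atoms bear over 0.10 e less charge, signs aside, at the transition state: acetonitrile in the conductor-like model lowers the barrier in 31 of them, leaves it about the same in 35 and raises it in 34; this step is among the 31 with the lower barrier; in SMD acetonitrile lowers this step's barrier.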